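On the page: `CC(=O)/[CH:3]=[CH:9]/[CH2:7][O:1][C:4](C(F)(F)F)=[NH:6]>>CC(=O)[C@@H:3]([CH:9]=[CH2:7])[NH:6][C:4](C(F)(F)F)=[O:1]`. The forecaster pictured six atoms moving in one cyclic array, and it thought of the change as a single shift. The step drawn here, read from left to right, is a [3,3]-sigmatropic rearrangement of an allylic imidate to an amide (the Overman type).

Read the drawing atom by atom. C4 carries the trifluoromethyl group, is double-bonded to N6 and is single-bonded to O1. O1 sits on the methylene carbon C7, C7 is joined to C9, C9 is double-bonded to C3, and C3 carries the acetyl group. Across the arrow, N6-C3 forms and O1-C7 breaks. On the right-hand side C4-O1 has risen to a double bond, N6-C4 has dropped to a single bond, C7-C9 has risen to a double bond and C9-C3 has dropped to a single bond.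

The forecaster reasoned that the trifluoromethyl group would make C4 strongly electron-poor. It reasoned that O1-C7 should then be easier to loosen, and that the oxygen would leave as part of a well-stabilized amide-type fragment. The forecaster expected the acetyl group to draw electron density from C3. It argued that this would make C3 electrophilic and assist the approach of N6, mistaking C3 for the electrophilic end of the alkene, which in this enone is the β carbon, C9. The forecaster concluded that the forming bond should be relatively short. The forecaster judged the exchange of bonds to be appreciably downhill, which should pull the transition state toward the reactant side. It argued that the cyclic reorganization would keep both partial bonds at roughly comparable extension. It concluded that the geometry would be central overall. For the barrier, the forecaster assumed that the electron-poor alkene and the withdrawing group on the imidate would trim the height a little. It guessed one figure for the barrier and one distance each for N6-C3 and O1-C7.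

Now to the calculation, beginning with the shape. At the transition state the reacting atoms form a ring of six atoms in a chair.

Take the bond that breaks. It sets out from an O1-C7 distance of 1.44 Å at the reactant end of the path. Along the path the calculation arrives at an O1-C7 distance of 2.03 Å at the transition state, and the forecast of 2.00 Å for O1-C7 is 0.03 Å shorter than the calculated value and counts as a hit.

Then the new bond. The finished product has an N6-C3 distance of 1.45 Å at the product end of the path. Back up the path the optimised structure has an N6-C3 distance of 2.20 Å at the transition state, and the forecast of 2.05 Å for N6-C3 is 0.15 Å shorter than the calculated value and counts as a hit.

Distances alone leave open how much bonding is present, and for that a note on terms is needed: the charges are IAO charges and the bond orders are of Wiberg's kind, in the IAO basis, at B3LYP-D3(BJ)/def2-SVP. The two bonds named across the arrow show a bond order of 0.30 for N6-C3 at the transition state and a bond order of 0.34 for O1-C7. Around C4 there are a bond order of 1.42 for C4-O1 and a bond order of 1.52 for N6-C4. Along the carbon chain the calculation has a bond order of 1.45 for C7-C9 and a bond order of 1.46 for C9-C3. N6-C3 has covered 30% of the way to its product bond order, while O1-C7 has covered 63% of the way to its product bond order. The two forming and breaking bonds have made 46% of their change in bond order on average. At the transition state, N6-C3 is less advanced than O1-C7. As to the overall look, the blind forecast that the transition state would be central holds: this is a central transition state. Seen from end to end, the path has a single stage.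

That leaves the energies. Unless something else is named, barriers are counted from the minimum at the reactant end of the path and given in electronic energy, in the gas phase, at ωB97M-V/def2-TZVP//B3LYP-D3(BJ)/def2-SVP. The finished step comes out at a reaction energy of -17.1 kcal/mol at ωB97M-V/def2-TZVP//B3LYP-D3(BJ)/def2-SVP in the gas phase, in electronic energy, between the minima at the two ends of the path. The climb itself comes to a barrier of 37.3 kcal/mol at ωB97M-V/def2-TZVP//B3LYP-D3(BJ)/def2-SVP in the gas phase, in electronic energy, above the minimum at the reactant end of the path. The blind forecast of 26.0 kcal/mol for the barrier in electronic energy above the minimum at the reactant end of the path at ωB97M-V/def2-TZVP//B3LYP-D3(BJ)/def2-SVP in the gas phase lies 11.3 kcal/mol under the calculated value.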